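Both paths of today's case start from one molecule: `O=[C:1]1[CH:9]=[C:3](c2cccnc2)[C@H:5]1Cl`. What do you see? A four-membered ring with a carbonyl group in it. Now put the labels on. C1 is the carbonyl carbon. C9 carries one hydrogen and a double bond to C3. C3 carries the pyridine ring. C5 carries chlorine and one hydrogen, and it is bonded back to C1.

What happens to this ring? Here is the reaction as drawn for one of the two paths: `O=[C:1]1[CH:9]=[C:3](c2cccnc2)[C@H:5]1Cl>>O=[C:1]=[CH:9]/[C:3](c1cccnc1)=[CH:5]/Cl`. C1-C5 breaks, and the ring is open. Walk along the chain that remains. C1-C9 rises to a double bond, and with the oxygen on C1 that makes a ketene. C9-C3 drops to a single bond. C3-C5 rises to a double bond, and this new alkene has chlorine on C5.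

Where, then, is the fork? The bonds are the same on both paths, and each path goes by the name of the alkene it makes. C3 holds the pyridine ring and the ketene arm, while C5 holds chlorine and hydrogen. These groups can stand in two ways around C3-C5. The Z-alkene path ends at `O=C=C/C(=C/Cl)c1cccnc1`, with chlorine on the same side as the pyridine ring. The E-alkene path ends at `O=C=C/C(=C\Cl)c1cccnc1`, with chlorine on the same side as the ketene arm.

So you have one reactant, one broken bond and two products that differ in that arrangement alone. What is open? How high is the transition state on each path? How far apart are the two? What tells the two transition states apart, if anything does? And where do the two products lie?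

For those answers we go to the calculation. Take one convention with you: unless something else is named, an energy here is an electronic energy at ωB97M-V/def2-TZVP on geometries from B3LYP-D3(BJ)/def2-SVP in the gas phase and a barrier is counted from the reactant at its lowest located minimum.

How high are the two saddle points, then? Set side by side, going from the Z-alkene path to the E-alkene path raises the barrier in electronic energy above the reactant at its lowest located minimum at ωB97M-V/def2-TZVP//B3LYP-D3(BJ)/def2-SVP in the gas phase by 8.3 kcal/mol, from 26.2 kcal/mol to 34.5 kcal/mol. With that gap on the board, the Z-alkene path is favoured over the E-alkene path, of the paths computed.

What can you find at the two transition states themselves? You need one more convention for that: by bond order is meant the Wiberg bond order in the IAO basis, by charge the IAO charge, at B3LYP-D3(BJ)/def2-SVP. Start with the bond that breaks and the carbon that carries chlorine, and there the two paths are about the same in the share of its change in bond order that C1-C5 has made and the charge on C5, all at the transition state.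

Now move across the breaking bond to the carbon that becomes the centre of the ketene. At C1, the Z-alkene path has a charge of 0.40 e on C1 at the Z-alkene transition state, and the E-alkene path has a charge of 0.42 e on C1 at the E-alkene transition state.

And the products, the last of your questions? Compare each one with the reactant you began from, and you find that the reaction energy in electronic energy between the reactant and the product, each at its lowest located minimum at ωB97M-V/def2-TZVP//B3LYP-D3(BJ)/def2-SVP in the gas phase on the E-alkene path, -0.4 kcal/mol, is lower than that on the Z-alkene path, 2.0 kcal/mol.

One more comparison lets you see for yourself how far the gap hangs on the method: the barrier in electronic energy above the reactant at its lowest located minimum at B3LYP-D3(BJ)/def2-SVP in the gas phase on the Z-alkene path, 23.5 kcal/mol, is lower than that on the E-alkene path, 32.5 kcal/mol.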